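Which bonds are new and which are gone in the step `C/[C:4]([CH3:7])=[CH:8]/[CH:9]=[N:3]/c1cccc([N+](=O)[O-])c1>>C[C:4](=[CH2:7])/[CH:8]=[CH:9]\[NH:3]c1cccc([N+](=O)[O-])c1`, what is each molecule, and what sits at the reacting atoms? C7 is a methyl carbon on C4, and C4 bears a second methyl group as well; N3 bears a benzene ring with a nitro group meta to the ring carbon joined to N3. As drawn, from left to right, this step is a [1,5] sigmatropic shift of hydrogen from a methyl group, cis to the imine carbon and facing the lone pair of nitrogen, to the nitrogen of a 1-azadiene, giving a dienamine. The reactant is an imine with a carbon-carbon double bond attached: N3 is doubly bonded to C9, C9 is singly bonded to C8, and C8 is doubly bonded to C4. C8 and C9 each carry one hydrogen atom. C7 carries three hydrogen atoms, and H7 is one of them. Across the imine double bond the ring stands trans to C8 as drawn. The product is a dienamine: an open chain of C7, C4, C8 and C9 with two carbon-carbon double bonds, ending at N3, which bears the former H7, C9 and the ring. H7 passes from C7 to N3: H7-N3 forms and H7-C7 breaks. C7-C4 rises to a double bond. C7 is then a methylene end with two hydrogen atoms. C8-C9 rises to a double bond, and C4 and N3 stand cis on it as drawn. C4-C8 drops to a single bond. C9-N3 drops to a single bond. By reaction energy is meant the difference between the reactant and the product, each at its lowest located minimum; both levels are run on one set of geometries, from B3LYP-D3(BJ)/def2-SVP; electronic energies in the gas phase are used throughout. For this step the calculation gives a reaction energy of 1.5 kcal/mol at M06-2X/def2-TZVP and of 2.8 kcal/mol at ωB97M-V/def2-TZVP, a shift of +1.3 kcal/mol. Over 71 counted steps of this class, shifts run from +0.7 kcal/mol to +1.4 kcal/mol in eight cases of ten, with a median of +1.1 kcal/mol; this step is among those counted and lies inside that span. With a further step of this class in hand, the estimate of the reaction energy at ωB97M-V/def2-TZVP is the value at M06-2X/def2-TZVP plus 1.1 kcal/mol, allowing 0.4 kcal/mol (how far the span above reaches from its median); that margin is on the change of level alone. For this step the rule yields 1.5 kcal/mol plus 1.1 kcal/mol, that is 2.6 kcal/mol; at ωB97M-V/def2-TZVP the calculation gives 2.8 kcal/mol, 0.2 kcal/mol away, inside the margin.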